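Look at the bonds that change in `CN1[CH2:1][CH:7]=[C:4](c2cccc(F)c2)[CH2:5]1>>Cn1[cH:1][cH:7][c:4](-c2cccc(F)c2)[cH:5]1.[H][H]`: H1-H5 forms, while H1-C1 and C5-H5 break. What else changes? C1-C7 and C4-C5 gain double-bond character, and C7-C4 drops to a single bond. As drawn, from left to right, this step is a loss of dihydrogen from a five-membered ring (a 1,4-elimination across the ring).

Read the ring as drawn: it has five members, with C1 and C5 both bonded to the nitrogen that carries the methyl group, and the fluorophenyl group stands on C4. So each of the two carbons next to nitrogen gives up one hydrogen, and those two hydrogens leave as one molecule.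

The saddle point and the minima on both sides were optimised at B3LYP-D3(BJ)/def2-SVP, and every other level you meet here is a single point on those geometries. What stays open? How high is the barrier at each level, how far does each number differ from the first, and what does each level give for the reaction energy?

Start with the convention: unless something else is named, an energy here is an electronic energy at B3LYP-D3(BJ)/def2-SVP in the gas phase, and a barrier is counted from the reactant at its lowest located minimum. How high is the climb, then? The calculation gives a 45.7 kcal/mol barrier in electronic energy above the reactant at its lowest located minimum at B3LYP-D3(BJ)/def2-SVP in the gas phase. And the two sides of the equation? Here you have a reaction energy in electronic energy between the separate, relaxed molecules of the two sides at B3LYP-D3(BJ)/def2-SVP in the gas phase that comes to 4.5 kcal/mol.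

Now the other levels, one name at a time. What does B3LYP/6-31G(d) make of this saddle point? Its answer is a 50.0 kcal/mol barrier in electronic energy above the reactant at its lowest located minimum at B3LYP/6-31G(d)//B3LYP-D3(BJ)/def2-SVP in the gas phase. For the whole reaction you find a reaction energy in electronic energy between the separate, relaxed molecules of the two sides at B3LYP/6-31G(d)//B3LYP-D3(BJ)/def2-SVP in the gas phase that comes to 4.7 kcal/mol. Measured against where we began, in electronic energy in the gas phase, the change from B3LYP-D3(BJ)/def2-SVP to B3LYP/6-31G(d)//B3LYP-D3(BJ)/def2-SVP raises the barrier, counted from the reactant at its lowest located minimum, by 4.3 kcal/mol.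

Then comes PBE0-D3(BJ)/def2-SVP, with the basis set of the geometry's level. Here you have a 44.8 kcal/mol barrier in electronic energy above the reactant at its lowest located minimum at PBE0-D3(BJ)/def2-SVP//B3LYP-D3(BJ)/def2-SVP in the gas phase. Its companion is a reaction energy in electronic energy between the separate, relaxed molecules of the two sides at PBE0-D3(BJ)/def2-SVP//B3LYP-D3(BJ)/def2-SVP in the gas phase that comes to 7.4 kcal/mol. Against the starting point, in electronic energy in the gas phase, the change from B3LYP-D3(BJ)/def2-SVP to PBE0-D3(BJ)/def2-SVP//B3LYP-D3(BJ)/def2-SVP moves the barrier, counted from the reactant at its lowest located minimum, by 0.9 kcal/mol, which counts as about the same.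

What about ωB97M-V/def2-TZVP? The saddle point now comes out with a 47.9 kcal/mol barrier in electronic energy above the reactant at its lowest located minimum at ωB97M-V/def2-TZVP//B3LYP-D3(BJ)/def2-SVP in the gas phase. Beside it stands a reaction energy in electronic energy between the separate, relaxed molecules of the two sides at ωB97M-V/def2-TZVP//B3LYP-D3(BJ)/def2-SVP in the gas phase that comes to 6.1 kcal/mol. In electronic energy in the gas phase, the change from B3LYP-D3(BJ)/def2-SVP to ωB97M-V/def2-TZVP//B3LYP-D3(BJ)/def2-SVP raises the barrier, counted from the reactant at its lowest located minimum, by 2.2 kcal/mol.

One last level remains. It gives a 49.5 kcal/mol barrier in electronic energy above the reactant at its lowest located minimum at ωB97X-D/6-311+G(d,p)//B3LYP-D3(BJ)/def2-SVP in the gas phase. For the two sides there is a reaction energy in electronic energy between the separate, relaxed molecules of the two sides at ωB97X-D/6-311+G(d,p)//B3LYP-D3(BJ)/def2-SVP in the gas phase that comes to 7.6 kcal/mol. In electronic energy in the gas phase, the change from B3LYP-D3(BJ)/def2-SVP to ωB97X-D/6-311+G(d,p)//B3LYP-D3(BJ)/def2-SVP raises the barrier, counted from the reactant at its lowest located minimum, by 3.8 kcal/mol.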